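`C[N+:4]([BH-:8](C1CC1)C1CC1)=[CH2:3]`

One position varies: the group on B8. Four groups are tried there, and each boron carries two of the same kind: cyclopropyl, 3-furyl, isopropyl and 2-furyl.

I draw the cyclopropyl case to get the step in front of me: `C[N+:4]([BH-:8](C1CC1)C1CC1)=[CH2:3]>>C[N:4]([B:8](C1CC1)C1CC1)[CH3:3]`. I read it atom by atom. H8 sits on B8 in the reactant and on C3 in the product. So B8-H8 breaks and H8-C3 forms in the same step. C3-N4 drops to a single bond. In the reactant, B8 carries a formal minus charge and N4 a formal plus charge; the product has neither. N4 stays bonded to B8 on both sides of the arrow. All four members share that much.

Now what differs. The varied group is bonded straight to B8, the atom that gives up H8. In `[CH2:3]=[N+:4](C)[BH-:8](C1CC1)C1CC1`, B8 bears two three-membered rings. In `[CH2:3]=[N+:4](C)[BH-:8](C(C)C)C(C)C`, it bears two open branched groups. Both of these attach through a saturated carbon. The other two attach through a carbon of a five-membered ring that holds one oxygen: `[CH2:3]=[N+:4](C)[BH-:8](c1ccoc1)c1ccoc1` and `[CH2:3]=[N+:4](C)[BH-:8](c1ccco1)c1ccco1`. In the 2-furyl member, the carbon on B8 is also bonded to the ring oxygen. In the 3-furyl member, one carbon lies between them. That gives me two pairs.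

How high is the climb in each member? What else changes from member to member? I need energies now. What follows is electronic energy at ωB97M-V/def2-TZVP on geometries from B3LYP-D3(BJ)/def2-SVP in the gas phase wherever nothing else is named, with each barrier counted from the reactant at its lowest located minimum. In rising order of the barrier in electronic energy above the reactant at its lowest located minimum at ωB97M-V/def2-TZVP//B3LYP-D3(BJ)/def2-SVP in the gas phase: the isopropyl member, 28.2 kcal/mol, and the cyclopropyl member, 28.4 kcal/mol, about the same; the 3-furyl member, 30.8 kcal/mol; the 2-furyl member, 32.5 kcal/mol.

I take the whole step next, from reactant to product. For the cyclopropyl case I write down a reaction energy for the cyclopropyl member of -30.3 kcal/mol in electronic energy between the reactant and the product, each at its lowest located minimum at ωB97M-V/def2-TZVP//B3LYP-D3(BJ)/def2-SVP in the gas phase. The 3-furyl case comes with a reaction energy for the 3-furyl member of -30.9 kcal/mol in electronic energy between the reactant and the product, each at its lowest located minimum at ωB97M-V/def2-TZVP//B3LYP-D3(BJ)/def2-SVP in the gas phase. The isopropyl case has a reaction energy for the isopropyl member of -29.8 kcal/mol in electronic energy between the reactant and the product, each at its lowest located minimum at ωB97M-V/def2-TZVP//B3LYP-D3(BJ)/def2-SVP in the gas phase. For the 2-furyl case I note a reaction energy for the 2-furyl member of -29.3 kcal/mol in electronic energy between the reactant and the product, each at its lowest located minimum at ωB97M-V/def2-TZVP//B3LYP-D3(BJ)/def2-SVP in the gas phase.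

Now I move to the saddle point itself, with its bonds and charges. The charges are IAO charges and the bond orders are of Wiberg's kind, in the IAO basis, at B3LYP-D3(BJ)/def2-SVP. Where on the path does it stand? The transition state is early in all four members.

How far have the two bonds come in each member? I go through the alkyl pair, then the furyl pair. H8-C3 stands at 11% of its change in bond order at the transition state of the cyclopropyl member, and B8-H8 stands at 19% of its change in bond order. H8-C3 stands at 14% of its change in bond order at the transition state of the isopropyl member, and B8-H8 stands at 22% of its change in bond order. H8-C3 stands at 13% of its change in bond order at the transition state of the 3-furyl member, and B8-H8 stands at 21% of its change in bond order. H8-C3 stands at 13% of its change in bond order at the transition state of the 2-furyl member, and B8-H8 stands at 20% of its change in bond order.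

What distance separates H8 from C3 at that point? The optimised structures of the alkyl pair have H8-C3 at 1.91 Å at the transition state of the cyclopropyl member and H8-C3 at 1.88 Å at the transition state of the isopropyl member. Those of the furyl pair have H8-C3 at 1.88 Å at the transition state of the 3-furyl member and H8-C3 at 1.89 Å at the transition state of the 2-furyl member.

I turn to the boron atom, where the varied group sits. The alkyl pair carries 0.04 e on B8 at the transition state of the cyclopropyl member and 0.05 e on B8 at the transition state of the isopropyl member. The furyl pair carries 0.02 e on B8 at the transition state of the 3-furyl member and 0.00 e on B8 at the transition state of the 2-furyl member.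

Does the charge on B8 at the transition state go along with the barrier?

Among the four members, in every pair that differs in both, the lower barrier in electronic energy above the reactant at its lowest located minimum at ωB97M-V/def2-TZVP//B3LYP-D3(BJ)/def2-SVP in the gas phase goes with the more positive charge on B8 at the transition state; in two further pairs the barrier differs though that charge does not.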